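`C=C[N:1]=[N+:4]=[N-:6].CC(C)OC[C:5]#[CH:2]>>C=C[n:1]1[n:4][n:6][cH:2][c:5]1COC(C)C`

`C=C[N:1]=[N+:4]=[N-:6].COC(=O)CC[C:5]#[CH:2]>>C=C[n:1]1[n:4][n:6][cH:2][c:5]1CCC(=O)OC`

Taken from left to right as drawn, each of the two reactions is a 1,3-dipolar cycloaddition of an azide to an alkyne.

Both reactions share one left-hand molecule, vinyl azide, a chain N1, N4, N6 with the vinyl group on N1, and both share an alkyne core: a triple bond C5-C2 in which C2 carries hydrogen and C5 carries a methylene carbon. The second left-hand molecule is the one that differs. In the isopropoxy member, its methylene carbon bears the isopropoxy group through oxygen; in the (methoxycarbonyl)methyl member, that methylene carbon bears the (methoxycarbonyl)methyl group through carbon. The right-hand side of each reaction is one molecule, built on a five-membered ring of three nitrogens and two carbons. It has two new bonds that the left-hand side lacks, N1-C5 and N6-C2, and these close the ring. No bond between two atoms is gone: C5-C2, a triple bond on the left, and N4-N6, a double bond on the left, both stand on the right as ring bonds. The changed group lies not on an atom whose bonds change but on a neighbour of one: on both sides it is attached to the methylene carbon, and that carbon is attached to C5, which on the right is a ring carbon next to N1.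

Reaction energies are ranked with their signs, the more negative being the lower, and not ranked at 1.0 kcal/mol or less apart; for both members the reaction energy is taken between the separate, relaxed molecules of the two sides, right-hand side less left-hand side; structures are not part of the comparison: reactants and products are those optimised at B3LYP-D3(BJ)/def2-SVP for both levels; what is compared throughout is the electronic reaction energy in the gas phase.

At B3LYP/def2-SVP the isopropoxy member shows a reaction energy of -68.0 kcal/mol, the (methoxycarbonyl)methyl member one of -65.7 kcal/mol: the isopropoxy member is lower in reaction energy by 2.3 kcal/mol.

The isopropoxy member's reaction energy at B3LYP-D3(BJ)/def2-SVP amounts to -75.1 kcal/mol, the (methoxycarbonyl)methyl member's to -72.8 kcal/mol: a difference of 2.3 kcal/mol, and the isopropoxy member lies lower.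

The difference, the (methoxycarbonyl)methyl member's reaction energy less the isopropoxy member's, is itself a reaction energy: that of a formal exchange, the (methoxycarbonyl)methyl member's reaction run forwards and the isopropoxy member's run backwards.

The step from B3LYP/def2-SVP to B3LYP-D3(BJ)/def2-SVP changes the reaction energy of the isopropoxy member by -7.1 kcal/mol and that of the (methoxycarbonyl)methyl member by -7.1 kcal/mol: the difference stays at +2.3 kcal/mol, the same to the tenth.

In this class, where 697 pairs of 504 reactions are counted, this change of level shifts a reaction energy by 6.4 kcal/mol and the difference within a pair by 0.5 kcal/mol, median sizes; in eight pairs out of ten the difference changes by at most 1.0 kcal/mol; of 446 pairs with a lower member at B3LYP/def2-SVP, that member is still the lower at B3LYP-D3(BJ)/def2-SVP in 388, the other one in 4, and the call is too close in 54; this pair was itself counted for the class.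

On a further pair from this class, estimate the difference at B3LYP-D3(BJ)/def2-SVP by the one at B3LYP/def2-SVP; eight times out of ten the two lie within 1.0 kcal/mol; the lower member stays the lower in 388 of 446 pairs that can be ranked; one reaction energy alone shifts by 6.4 kcal/mol in the median, at least double the 0.5 kcal/mol of a difference; the accuracy of either level is not what these counts test.

In this pair the difference is the same to the tenth at both settings, within the rule's 1.0 kcal/mol; and the isopropoxy member keeps the lower reaction energy from B3LYP/def2-SVP to B3LYP-D3(BJ)/def2-SVP.

How often such an estimate holds was counted on some computed cases of the class; for further cases it may hold less often.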